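Let us start with what sits on the reacting atoms in `COC(=O)[C:1]1=[CH:8][CH:9]=[CH:5]C1.FC(F)[CH:7]=[O:3]>>COC(=O)[C@@:1]12C[C@@H:5]([CH:9]=[CH:8]1)[O:3][C@H:7]2C(F)F`. C1 carries the ester group and C5 carries a hydrogen, and we see both ring carbons joined to the ring's methylene carbon. C7 is the aldehyde carbon; it carries the difluoromethyl group, and O3 is double-bonded to it. Reading the drawing across, we see that C1-C7 forms and C5-O3 forms. C7-O3 drops to a single bond, C1-C8 and C9-C5 drop to single bonds, and C8-C9 rises to a double bond. The reacting atoms make a ring of six atoms at the transition state, which is endo and has the ester's carbonyl group s-trans to the C1-C8 double bond.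

The step drawn here, read from left to right, is a hetero-Diels-Alder reaction of a diene with a heterodienophile.

What would one expect from the structures alone? The forecaster reasoned that a ring holding the diene ends close should make the barrier lower than for an open diene. It reasoned that a carbonyl partner should be less willing than an alkene. It thought that the ester group on the diene and the quaternary center being forged should both raise the cost. The forecaster reasoned that a carbon-oxygen double bond and a carbon-carbon double bond would be traded for two new single bonds as a bicyclic cage is built. It expected that step to be less downhill than an all-carbon cycloaddition, but it still expected it to be downhill.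

Before any number, we fix one convention: unless something else is named, barriers are counted from the separated molecules and given in electronic energy, in the gas phase, at ωB97M-V/def2-TZVP//B3LYP-D3(BJ)/def2-SVP. For the climb to the saddle point, the calculation finds a barrier of 14.4 kcal/mol in electronic energy above the separated molecules at ωB97M-V/def2-TZVP//B3LYP-D3(BJ)/def2-SVP in the gas phase. The blind forecast of 21.0 kcal/mol for the barrier in electronic energy above the separated molecules at ωB97M-V/def2-TZVP//B3LYP-D3(BJ)/def2-SVP in the gas phase proved 6.6 kcal/mol too high.

Now we change the level of theory. One set of structures, the saddle point and the minima on both sides as optimised at B3LYP-D3(BJ)/def2-SVP, gives a barrier in electronic energy above the separated molecules in the gas phase of 10.6 kcal/mol at B3LYP-D3(BJ)/def2-SVP, 13.3 kcal/mol at M06-2X/6-311+G(d,p), 15.2 kcal/mol at M06-2X/def2-TZVP and 14.4 kcal/mol at ωB97M-V/def2-TZVP. Counting from the level that made the geometries, in electronic energy in the gas phase, the change from B3LYP-D3(BJ)/def2-SVP to M06-2X/6-311+G(d,p)//B3LYP-D3(BJ)/def2-SVP raises the barrier, counted from the separated molecules, by 2.7 kcal/mol. Likewise, in electronic energy in the gas phase, the change from B3LYP-D3(BJ)/def2-SVP to M06-2X/def2-TZVP//B3LYP-D3(BJ)/def2-SVP raises the barrier, counted from the separated molecules, by 4.6 kcal/mol.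

Where does the step lead? The path ends with a reaction energy that comes to -10.0 kcal/mol in electronic energy between the minima at the two ends of the path at ωB97M-V/def2-TZVP//B3LYP-D3(BJ)/def2-SVP in the gas phase. The same minima yield a reaction energy that comes to -4.5 kcal/mol in electronic energy between the minima at the two ends of the path at B3LYP-D3(BJ)/def2-SVP in the gas phase. The step also comes with a reaction energy that comes to -15.2 kcal/mol in electronic energy between the separate, relaxed molecules of the two sides at ωB97M-V/def2-TZVP//B3LYP-D3(BJ)/def2-SVP in the gas phase. The blind forecast of -17.0 kcal/mol for the reaction energy in electronic energy between the separate, relaxed molecules of the two sides at ωB97M-V/def2-TZVP//B3LYP-D3(BJ)/def2-SVP in the gas phase proved 1.8 kcal/mol too low, which counts as a hit.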